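Two reactions to keep side by side: `CC(=O)[N-:8][N+:9](C)=[CH2:6].C[C:4]#[C:1]CC#N>>CC(=O)[N:8]1[N:9](C)[CH2:6][C:1](CC#N)=[C:4]1C` and `CC(=O)[N-:8][N+:9](C)=[CH2:6].C[C:4]#[C:1]c1ccco1>>CC(=O)[N:8]1[N:9](C)[CH2:6][C:1](c2ccco2)=[C:4]1C`. The two reactions shown share their class: either one, taken from left to right as drawn, is a 1,3-dipolar cycloaddition of an azomethine imine to an alkyne.

One swap separates them: the alkyne of the cyanomethyl member has a cyanomethyl group on C1, and the alkyne of the 2-furyl member has a 2-furyl group there. Left-hand side of each: two molecules. One is the azomethine imine: C6 is a methylene end double-bonded to N9, N9 bears a methyl group and the positive charge, and N8, joined to N9, bears the negative charge and an acetyl group. The other is the alkyne, C1 triple-bonded to C4, with a methyl group on C4. Right-hand side of each: one neutral molecule with a five-membered ring, running N8, N9, C6, C1, C4. Two bonds are new, C6-C1 and N8-C4. No bond is gone outright: C6-N9 drops to a single bond and C1-C4 drops to a double bond. The formal charges on N8 and N9 are gone. Now the swapped group. It sits directly on C1, an atom whose bonds change, on both sides of the arrow; on the right, C1 is a ring atom. In the cyanomethyl member, a methylene carbon stands between C1 and the cyano group. In the 2-furyl member, C1 is bonded to the furan carbon beside the ring oxygen.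

Right-hand side less left-hand side, taken between the separate, relaxed molecules of the two sides: that is either member's reaction energy; the structures of reactants and products were optimised once, at B3LYP-D3(BJ)/def2-SVP, and both levels use them; the reaction energies compared are electronic ones, for the gas phase; two reaction energies within 1.0 kcal/mol of each other are too close to call; otherwise the more negative one is named as the lower. Taken at B3LYP-D3(BJ)/def2-SVP, the reaction energy is -65.6 kcal/mol in the cyanomethyl member's case and -64.7 kcal/mol in the 2-furyl member's: too close to call, the difference being 0.9 kcal/mol. For the reaction energy at B3LYP-D3(BJ)/def2-TZVP the calculation returns -57.0 kcal/mol for the cyanomethyl member and -55.7 kcal/mol for the 2-furyl member: the cyanomethyl member is lower in reaction energy by 1.3 kcal/mol. The difference, the 2-furyl member's reaction energy less the cyanomethyl member's, is itself a reaction energy: that of a formal exchange, the 2-furyl member's reaction run forwards and the cyanomethyl member's run backwards. From B3LYP-D3(BJ)/def2-SVP to B3LYP-D3(BJ)/def2-TZVP, +8.6 kcal/mol is the shift of the cyanomethyl member's reaction energy and +9.0 kcal/mol that of the 2-furyl member's; with its sign, the difference is +0.9 kcal/mol before and +1.3 kcal/mol after the change, 0.4 kcal/mol apart. For this class the count runs over 263 pairs, which draw on 257 reactions: the median shift of a reaction energy is 9.1 kcal/mol in size, the median change of a difference 0.4 kcal/mol; eight in ten differences change by 0.8 kcal/mol or less; 197 pairs can be ranked at B3LYP-D3(BJ)/def2-SVP, and at B3LYP-D3(BJ)/def2-TZVP the ranking is unchanged in 189, reversed in none and lost, as too close, in 8; this pair is one of the pairs counted for the class. If a further pair from the class is to be judged, the difference at B3LYP-D3(BJ)/def2-SVP is kept as the estimate at B3LYP-D3(BJ)/def2-TZVP, with 0.8 kcal/mol either way covering eight cases out of ten; the ranking is kept in 189 of 197 ranked pairs; one reaction energy alone shifts by 9.1 kcal/mol in the median, at least double the 0.4 kcal/mol of a difference; whether either level is right in itself, these counts do not say. For this pair the rule is off by 0.4 kcal/mol, a miss within the 0.8 kcal/mol that covers eight pairs in ten; the call is too close at B3LYP-D3(BJ)/def2-SVP; at B3LYP-D3(BJ)/def2-TZVP the lower reaction energy belongs to the cyanomethyl member.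

How often such an estimate holds was counted on some computed cases of the class; for further cases it may hold less often.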